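Two bonds have to be made in `C[C:5]#[N+:1][CH2-:9].CC(C)(C)[C:7]#[C:6]C>>CC(C)(C)[C:7]1=[C:6](C)[CH2:9][N:1]=[C:5]1C`: C5-C7 and C9-C6 form, and no atom in the drawing parts from a partner. The step drawn here, read from left to right, is a 1,3-dipolar cycloaddition of a nitrile ylide to an alkyne. N1 stands between C5 and C9 in the reactant and keeps both neighbours in the product. C5 and C9 are the ends of the three-atom unit, and C7 and C6 are the ends of the alkyne unit. C5, which carries a methyl group, bonds to C7, the carbon that bears the tert-butyl group. C9, the methylene end, bonds to C6, the carbon that bears the other methyl group. C7-C6, a triple bond in the alkyne, is drawn as a double bond in the product, and so is N1-C5, a triple bond in the nitrile ylide. A five-membered ring closes through C5, N1, C9, C6 and C7.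

The saddle point of this step and the minima on both sides were optimised at B3LYP-D3(BJ)/def2-SVP in gas phase, and every other level below is a single point on those geometries. How high is the barrier, what is the energy between the two ends of the path, and how far do these numbers differ from level to level? Read every energy as electronic energy at B3LYP-D3(BJ)/def2-SVP in the gas phase unless the sentence names something else, and every barrier as measured from the complex of the two partners. The optimisation itself leaves the saddle point with a 13.8 kcal/mol barrier at B3LYP-D3(BJ)/def2-SVP in the gas phase, in electronic energy, above the complex of the two partners. The ring product closes the path with a reaction energy of -79.9 kcal/mol at B3LYP-D3(BJ)/def2-SVP in the gas phase, in electronic energy, between the minima at the two ends of the path.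

What does the barrier come to when the functional stays and the basis set is exchanged? That single point yields a 12.7 kcal/mol barrier at B3LYP-D3(BJ)/6-31G(d)//B3LYP-D3(BJ)/def2-SVP in the gas phase, in electronic energy, above the complex of the two partners. Set against B3LYP-D3(BJ)/def2-SVP, B3LYP-D3(BJ)/6-31G(d)//B3LYP-D3(BJ)/def2-SVP lowers the barrier, counted from the complex of the two partners, by 1.1 kcal/mol, both in electronic energy in the gas phase. For the two ends of the path, the same single point returns a reaction energy of -82.8 kcal/mol at B3LYP-D3(BJ)/6-31G(d)//B3LYP-D3(BJ)/def2-SVP in the gas phase, in electronic energy, between the minima at the two ends of the path.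

A second functional comes next, with two basis sets. The first of these two single points arrives at a 14.2 kcal/mol barrier at M06-2X/6-311+G(d,p)//B3LYP-D3(BJ)/def2-SVP in the gas phase, in electronic energy, above the complex of the two partners. Set against B3LYP-D3(BJ)/def2-SVP, M06-2X/6-311+G(d,p)//B3LYP-D3(BJ)/def2-SVP moves the barrier, counted from the complex of the two partners, by 0.4 kcal/mol, which counts as about the same, both in electronic energy in the gas phase. Its energy between the ends of the path is a reaction energy of -82.4 kcal/mol at M06-2X/6-311+G(d,p)//B3LYP-D3(BJ)/def2-SVP in the gas phase, in electronic energy, between the minima at the two ends of the path. The second single point places the saddle point at a 14.9 kcal/mol barrier at M06-2X/def2-TZVP//B3LYP-D3(BJ)/def2-SVP in the gas phase, in electronic energy, above the complex of the two partners. Set against B3LYP-D3(BJ)/def2-SVP, M06-2X/def2-TZVP//B3LYP-D3(BJ)/def2-SVP raises the barrier, counted from the complex of the two partners, by 1.1 kcal/mol, both in electronic energy in the gas phase. The ring product then stands at a reaction energy of -80.6 kcal/mol at M06-2X/def2-TZVP//B3LYP-D3(BJ)/def2-SVP in the gas phase, in electronic energy, between the minima at the two ends of the path.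

Two further functionals remain, both with the basis set of that last single point. The third functional of this series comes to a 13.1 kcal/mol barrier at PBE0-D3(BJ)/def2-TZVP//B3LYP-D3(BJ)/def2-SVP in the gas phase, in electronic energy, above the complex of the two partners. Set against B3LYP-D3(BJ)/def2-SVP, PBE0-D3(BJ)/def2-TZVP//B3LYP-D3(BJ)/def2-SVP moves the barrier, counted from the complex of the two partners, by 0.7 kcal/mol, which counts as about the same, both in electronic energy in the gas phase. For the whole step it returns a reaction energy of -87.3 kcal/mol at PBE0-D3(BJ)/def2-TZVP//B3LYP-D3(BJ)/def2-SVP in the gas phase, in electronic energy, between the minima at the two ends of the path. The fourth functional closes the series, and its single point carries a reaction energy of -85.4 kcal/mol at ωB97M-V/def2-TZVP//B3LYP-D3(BJ)/def2-SVP in the gas phase, in electronic energy, between the minima at the two ends of the path. Its saddle point stands at a 14.6 kcal/mol barrier at ωB97M-V/def2-TZVP//B3LYP-D3(BJ)/def2-SVP in the gas phase, in electronic energy, above the complex of the two partners. Set against B3LYP-D3(BJ)/def2-SVP, ωB97M-V/def2-TZVP//B3LYP-D3(BJ)/def2-SVP moves the barrier, counted from the complex of the two partners, by 0.8 kcal/mol, which counts as about the same, both in electronic energy in the gas phase.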